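`C=C(C)[C:2](O)([C-:5]=[NH2+:4])[CH2:6]O`

Student: How high is the barrier of this step, and what happens to the number when the level of theory changes?

Tutor: Look at the ring of three atoms that the reacting atoms C2, C5 and C6 form at the saddle point. In the reactant `C=C(C)[C:2](O)([C-:5]=[NH2+:4])[CH2:6]O` the carbon C2 carries a hydroxyl group, an isopropenyl group, the hydroxymethyl carbon C6 and the carbon C5. C5 is drawn with a negative formal charge and a double bond to N4, which is drawn with a positive one. In the product `C=C(C)/[C:2](O)=[C:5](\[NH2:4])[CH2:6]O` the hydroxymethyl group stands on C5. So C6-C2 breaks and C6-C5 forms: the group shifts from one carbon to its neighbour. In the drawing, C2-C5 rises to a double bond and C5-N4 drops to a single bond, and both formal charges are gone.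

The saddle point and the minima on both sides of it were optimised at B3LYP-D3(BJ)/def2-SVP in the gas phase. Every other level is a single point on those structures. Two questions are open. How high is the barrier at each level? And how does the number move against the geometry's own level?

A convention comes before any number: energies are given in electronic energy at B3LYP-D3(BJ)/def2-SVP in the gas phase, unless something else is named, and a barrier is counted from the minimum at the reactant end of the path.

For the climb from the reactant minimum to the three-membered saddle point, the calculation gives this result: keeping the structures of the saddle point and of the minima on both sides as B3LYP-D3(BJ)/def2-SVP gave them, the barrier in electronic energy above the minimum at the reactant end of the path in the gas phase is 27.1 kcal/mol at B3LYP-D3(BJ)/def2-SVP, 27.0 kcal/mol at B3LYP/def2-SVP and 32.0 kcal/mol at ωB97M-V/def2-TZVP.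

The reaction energies are next. At the geometry's own level the calculation gives a -31.2 kcal/mol reaction energy in electronic energy between the minima at the two ends of the path at B3LYP-D3(BJ)/def2-SVP in the gas phase. With the dispersion term left out it gives a -32.8 kcal/mol reaction energy in electronic energy between the minima at the two ends of the path at B3LYP/def2-SVP//B3LYP-D3(BJ)/def2-SVP in the gas phase. The third level gives a -27.7 kcal/mol reaction energy in electronic energy between the minima at the two ends of the path at ωB97M-V/def2-TZVP//B3LYP-D3(BJ)/def2-SVP in the gas phase.

Now the shifts of the barrier, in the same order. For the dispersion term, at B3LYP-D3(BJ)/def2-SVP, in electronic energy, the D3(BJ) dispersion term moves the barrier, counted from the minimum at the reactant end of the path, by 0.1 kcal/mol, which counts as about the same. For the third level, going from B3LYP-D3(BJ)/def2-SVP to ωB97M-V/def2-TZVP//B3LYP-D3(BJ)/def2-SVP, in electronic energy in the gas phase, raises the barrier, counted from the minimum at the reactant end of the path, by 4.9 kcal/mol.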